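`O=[CH:6][C:2](O)(O)[CH:4]=[O:8]`

Two bonds carry the change of connectivity in this rearrangement: C6-O8 forms and C2-C6 breaks. In the reactant `O=[CH:6][C:2](O)(O)[CH:4]=[O:8]`, the carbon C2 bears two hydroxyl groups and two formyl groups, one built on C6 and one on C4, the latter ending in the carbonyl oxygen O8. The step moves the formyl carbon C6 from C2 to O8. In the product `O=[CH:6][O:8][CH:4]=[C:2](O)O`, C6 is therefore part of a formate ester, while C2-C4 rises to a double bond and C4-O8 drops to a single bond. At the saddle point the reacting atoms C2, C4, O8 and C6 form a ring of four atoms.

The saddle point and the minima on both sides of it were optimised at B3LYP-D3(BJ)/def2-SVP; every other level discussed below enters as a single point on those geometries. What remains open is a matter of numbers. How high is the barrier for this formyl shift, and what does each of the other levels make of it? How does the reaction energy come out from one level to another?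

A convention is needed before any value is quoted: unless something else is named, an energy here is an electronic energy at B3LYP-D3(BJ)/def2-SVP in the gas phase, and a barrier is counted from the minimum at the reactant end of the path. For the barrier, with the saddle point and the minima on both sides kept as optimised at B3LYP-D3(BJ)/def2-SVP, the barrier in electronic energy above the minimum at the reactant end of the path in the gas phase comes to 45.9 kcal/mol at B3LYP-D3(BJ)/def2-SVP, 45.6 kcal/mol at B3LYP/def2-SVP, 49.3 kcal/mol at M06-2X/def2-TZVP and 50.0 kcal/mol at ωB97M-V/def2-TZVP.

The reaction energies are treated separately. The optimisation level yields a reaction energy in electronic energy between the minima at the two ends of the path at B3LYP-D3(BJ)/def2-SVP in the gas phase that comes to -4.5 kcal/mol. Leaving out the dispersion term gives a reaction energy in electronic energy between the minima at the two ends of the path at B3LYP/def2-SVP//B3LYP-D3(BJ)/def2-SVP in the gas phase that comes to -5.8 kcal/mol. The third level in the series returns a reaction energy in electronic energy between the minima at the two ends of the path at M06-2X/def2-TZVP//B3LYP-D3(BJ)/def2-SVP in the gas phase that comes to -4.9 kcal/mol. The fourth level has a reaction energy in electronic energy between the minima at the two ends of the path at ωB97M-V/def2-TZVP//B3LYP-D3(BJ)/def2-SVP in the gas phase that comes to -1.9 kcal/mol.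

The shifts of the barrier against the level of the geometry are taken in the same sequence. Set against B3LYP-D3(BJ)/def2-SVP, B3LYP/def2-SVP//B3LYP-D3(BJ)/def2-SVP moves the barrier, counted from the minimum at the reactant end of the path, by 0.3 kcal/mol, which counts as about the same, both in electronic energy in the gas phase. Set against B3LYP-D3(BJ)/def2-SVP, M06-2X/def2-TZVP//B3LYP-D3(BJ)/def2-SVP raises the barrier, counted from the minimum at the reactant end of the path, by 3.4 kcal/mol, both in electronic energy in the gas phase. Set against B3LYP-D3(BJ)/def2-SVP, ωB97M-V/def2-TZVP//B3LYP-D3(BJ)/def2-SVP raises the barrier, counted from the minimum at the reactant end of the path, by 4.1 kcal/mol, both in electronic energy in the gas phase.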